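`FC(F)(F)[C:4]([O:3][C@@H:8](C1CC1)[CH:7]=[CH2:1])=[NH:9]`

Which bonds have to be made and broken? N9-C1 has to form and O3-C8 has to break in this reaction: `FC(F)(F)[C:4]([O:3][C@@H:8](C1CC1)[CH:7]=[CH2:1])=[NH:9]>>FC(F)(F)[C:4](=[O:3])[NH:9][CH2:1]/[CH:7]=[CH:8]\C1CC1`. As drawn, from left to right, this step is a [3,3]-sigmatropic rearrangement of an allylic imidate to an amide (the Overman type).

What do you have on the left? C4 carries the trifluoromethyl group, a double bond to N9 and a single bond to O3, and N9 bears one hydrogen. O3 is bonded to C8, a stereocentre that also carries one hydrogen and a cyclopropyl ring. C8 is joined to C7, and C7 is double-bonded to the methylene end, C1.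

What else changes between the two drawings? On the nitrogen side, C4-O3 rises to a double bond and N9-C4 drops to a single bond. In the allyl chain, C8-C7 rises to a double bond and C7-C1 drops to a single bond. How is the product drawn? The new alkene has C1 and the cyclopropyl ring cis across C8-C7, and the stereocentre at C8 is gone.

No structure was relaxed in a solvent model: each such model acts on the gas-phase geometries as they are; barriers are heights above the reactant at its lowest located minimum; every barrier here is an electronic energy at B3LYP-D3(BJ)/def2-SVP. From the gas phase to a conductor-like polarizable continuum model of acetonitrile this step's barrier goes from 30.1 kcal/mol to 26.9 kcal/mol; the shift with the change of medium is -3.2 kcal/mol. With 395 steps of this class counted, the shift of the barrier has -1.9 kcal/mol as its median and -3.3 kcal/mol to -0.4 kcal/mol as the span of eight in ten; this step is one of the counted; it lies within that span. As for a further step of this class, its barrier in the gas phase less 1.9 kcal/mol stands for the one in the conductor-like model of acetonitrile, plus or minus 1.5 kcal/mol (so far does the span reach from its median); the margin is as wide as the shift scatters in the class and says nothing of a model's accuracy; more than half of the median shift is margin here (1.5 kcal/mol of 1.9 kcal/mol): the direction carries to a further step, the size much less so. This step's barrier by the rule is 30.1 kcal/mol less 1.9 kcal/mol, which is 28.2 kcal/mol; the barrier computed in the conductor-like model of acetonitrile is 26.9 kcal/mol, so that 1.3 kcal/mol lies between the two, inside the margin; the barrier in the gas phase, left as it is, lies 3.2 kcal/mol from the value computed in the conductor-like model of acetonitrile.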